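Note to self, start from the drawing: `C[Se@@:3]([CH2:2][CH:7]=[CH2:9])=[O:5]>>C[Se:3][O:5][CH2:9][CH:7]=[CH2:2]`. Se3 carries a methyl group, the oxygen O5 on a double bond, and the methylene carbon C2 of an allyl chain. Next to C2 sits C7, with one hydrogen and a double bond to the terminal methylene carbon C9. The allyl chain has no other group on it, and the reactant is an open-chain selenoxide with selenium drawn as a stereocentre. Now the step itself. O5 reaches the far end of the chain: the new bond C9-O5 forms and C2-Se3 breaks. Inside the chain, C7-C2 rises to a double bond and C9-C7 drops to a single bond, and Se3-O5 drops to a single bond. At the transition state the reacting atoms form a ring of five atoms: Se3, O5, C9, C7 and C2. In the open-chain product, selenium bears the methyl group and O5, oxygen links selenium to C9, and C2 is now the terminal methylene carbon.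

The numbers of 33 reactions of our own computing, each, as drawn, a [2,3]-sigmatropic rearrangement of an allylic sulfoxide or selenoxide (the Mislow-Evans type), stand together on a card (a summary in numbers, counted over reactions of one class) of this reaction's class; these reactions all start from allyl methyl selenoxide, or an allyl methyl selenoxide with a group on the middle carbon or an (E) group on the far end carbon of the allyl part. The setting: electronic energy, ωB97M-V/def2-TZVP//B3LYP-D3(BJ)/def2-SVP, the gas phase; a barrier is measured from the minimum at the reactant end of the path. The card's barriers: median 16.5 kcal/mol; eight in ten from 14.9 kcal/mol to 19.0 kcal/mol. Tried on its own members, each left out in turn, the median of the others misses the calculated barrier by 1.3 kcal/mol on the mean; 82% of these estimates lie within two kcal/mol. Made without this reaction, the estimate is 16.5 kcal/mol. This reaction's calculated barrier is 16.7 kcal/mol. Among the card's barriers this one lies inside the span that holds eight of ten. The estimate stands 0.2 kcal/mol too low, which is smaller than the 1.3 kcal/mol that the card errs by on the mean. At the saddle point, for C9-O5 eight of ten of the card's reactions have 2.06 Å to 2.15 Å, the card estimates 2.12 Å, and the calculation gives 2.12 Å; for C2-Se3 eight of ten of the card's reactions have 2.42 Å to 2.60 Å, the card estimates 2.51 Å, and the calculation gives 2.49 Å.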